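Let us start with what the drawing gives us. The molecule `CC(=O)[N-:1][N+:3](C)=[CH2:8]` has an acetyl group on N1, a methyl group on N3 and a bare methylene end at C8. N1 carries a formal negative charge and N3 a formal positive one. In one member its partner is `N#CC[C:6]#[CH:4]`, a terminal alkyne: C4 bears a hydrogen and C6 bears the cyanomethyl group. We write that step as `CC(=O)[N-:1][N+:3](C)=[CH2:8].N#CC[C:6]#[CH:4]>>CC(=O)[N:1]1[N:3](C)[CH2:8][C:6](CC#N)=[CH:4]1`. Reading it across the arrow, C8-C6 forms and N1-C4 forms in the same step. The product `CC(=O)N1C=C(CC#N)CN1C` holds a five-membered ring.

Now we make our one change. The other member has a 4-chlorophenyl group in place of the cyanomethyl group, and its alkyne is `Clc1ccc([C:6]#[CH:4])cc1`. That group stands directly on C6, an atom of one of the two new bonds. Everything else on the board stays as it was.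

What might such a swap do? The forecaster reasoned that an aryl ring conjugated with the alkyne would shrink the frontier gap from both sides. It also expected that ring to delocalize any charge developing at C6. The forecaster thought the saturated carbon would leave the cyanomethyl group an inductive effect alone. The forecaster expected the 4-chlorophenyl member to have the lower barrier by a definite gap.

The setting, unless another is named: electronic energy, ωB97M-V/def2-TZVP//B3LYP-D3(BJ)/def2-SVP, the gas phase, with a barrier measured from the separated molecules. As for the ordering of the two members, the blind forecast that the 4-chlorophenyl member would have the lower barrier does not hold: the barrier in electronic energy above the separated molecules at ωB97M-V/def2-TZVP//B3LYP-D3(BJ)/def2-SVP in the gas phase for the 4-chlorophenyl member, 13.2 kcal/mol, is higher than that for the cyanomethyl member, 11.3 kcal/mol. The blind forecast of 1.5 kcal/mol for the gap by which the 4-chlorophenyl member would lie below the other, both barriers taken in electronic energy above the separated molecules at ωB97M-V/def2-TZVP//B3LYP-D3(BJ)/def2-SVP in the gas phase, came out 3.4 kcal/mol too large. Read from one member to the other in the calculation, the barrier in electronic energy above the separated molecules at ωB97M-V/def2-TZVP//B3LYP-D3(BJ)/def2-SVP in the gas phase of the 4-chlorophenyl member lies 1.9 kcal/mol above that of the cyanomethyl member.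

Let us now look inside each transition state. Charges are IAO charges and bond orders are Wiberg bond orders in the IAO basis, at B3LYP-D3(BJ)/def2-SVP. The changed group stands on C6. We ask about C8-C6 next, and then about its partner bond, N1-C4. C8-C6 and N1-C4 are about equally far along at the transition state of the cyanomethyl member. Turning to the other member, at the transition state of the 4-chlorophenyl member, N1-C4 and C8-C6 are about equally far along. And where on the path do these saddle points stand? The transition state is early in both members. For the remaining quantities we can set side by side, the two members are about the same in the mean share of their change in bond order that the two forming bonds have made, the charge on C8, the charge on N1, the charge on C6, the charge on C4 and the synchronicity, all at the transition state.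

Where does the step end for each member? Among the computed energies of the two reactions, the reaction energy in electronic energy between the separate, relaxed molecules of the two sides at ωB97M-V/def2-TZVP//B3LYP-D3(BJ)/def2-SVP in the gas phase for the cyanomethyl member, -66.3 kcal/mol, is lower than that for the 4-chlorophenyl member, -63.9 kcal/mol. One more look at the two barriers, this time with the method that gave us the geometries: the barrier in electronic energy above the separated molecules at B3LYP-D3(BJ)/def2-SVP in the gas phase for the 4-chlorophenyl member, 8.1 kcal/mol, is higher than that for the cyanomethyl member, 6.1 kcal/mol.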